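The bonds to make and break, read off `CO[C:6](=[CH2:8])[CH-:7][N+:5](COC(C)=O)=[CH2:4]>>CO[C:6]1=[CH:7][N:5](COC(C)=O)[CH2:4][CH2:8]1`: C4-C8 forms, and no bond is broken outright. N5-C4 drops to a single bond and C6-C8 drops to a single bond, while C7-C6 rises to a double bond. C4 and C8 are methylene ends in the reactant, each with two hydrogens, and each keeps them in the product. The methoxy group stays on C6, and the side chain with its ester group stays on N5. The product `COC1=CN(COC(C)=O)CC1` holds a five-membered ring.

The step drawn here, read from left to right, is a 1,5-electrocyclisation of a C-vinyl azomethine ylide.

How high is the climb to that ring closure? From which point is it counted, and does the number stay put when the method or the surroundings change?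

Unless the sentence names something else, read every energy as electronic energy at ωB97M-V/def2-TZVP on geometries from B3LYP-D3(BJ)/def2-SVP in the gas phase and every barrier as measured from the reactant at its lowest located minimum. For the closure of C4-C8, the calculation gives a barrier that comes to 8.5 kcal/mol in electronic energy above the reactant at its lowest located minimum at ωB97M-V/def2-TZVP//B3LYP-D3(BJ)/def2-SVP in the gas phase.

The same saddle point also carries a barrier that comes to 6.4 kcal/mol in electronic energy above the minimum at the reactant end of the path at ωB97M-V/def2-TZVP//B3LYP-D3(BJ)/def2-SVP in the gas phase.

Now hold the structures as they are and change the way the energy is worked out. With the saddle point and the minima on both sides kept as optimised at B3LYP-D3(BJ)/def2-SVP, the barrier in electronic energy above the reactant at its lowest located minimum in the gas phase comes to 10.2 kcal/mol at B3LYP-D3(BJ)/def2-SVP, 10.7 kcal/mol at B3LYP/6-31G(d), 8.8 kcal/mol at B3LYP-D3(BJ)/6-31G(d), 10.4 kcal/mol at B3LYP-D3(BJ)/def2-TZVP and 8.5 kcal/mol at ωB97M-V/def2-TZVP.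

Each of these values can be set against the level that supplied the geometries. The plain hybrid functional with the small Pople basis comes up in this comparison: going from B3LYP-D3(BJ)/def2-SVP to B3LYP/6-31G(d)//B3LYP-D3(BJ)/def2-SVP, in electronic energy in the gas phase, moves the barrier, counted from the reactant at its lowest located minimum, by 0.5 kcal/mol: the two values count as about the same. Next in the comparison, going from B3LYP-D3(BJ)/def2-SVP to B3LYP-D3(BJ)/6-31G(d)//B3LYP-D3(BJ)/def2-SVP, in electronic energy in the gas phase, lowers the barrier, counted from the reactant at its lowest located minimum, by 1.4 kcal/mol. The third comparison stays with the same functional: going from B3LYP-D3(BJ)/def2-SVP to B3LYP-D3(BJ)/def2-TZVP//B3LYP-D3(BJ)/def2-SVP, in electronic energy in the gas phase, moves the barrier, counted from the reactant at its lowest located minimum, by 0.2 kcal/mol: the two values count as about the same.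

The reactant is drawn with a plus on N5 and a minus on C7, and the product is drawn with no formal charges at all. How far does the barrier move once the molecule sits in a continuum? The barrier, counted from the reactant at its lowest located minimum, moves by 0.8 kcal/mol on the way from the gas phase into a conductor-like polarizable continuum model of acetonitrile, at B3LYP-D3(BJ)/def2-SVP, in electronic energy: the two values count as about the same. The other model of that medium comes next: the barrier, counted from the reactant at its lowest located minimum, moves by 1.0 kcal/mol on the way from the gas phase into the SMD (solvation model based on density) continuum model of acetonitrile, at B3LYP-D3(BJ)/def2-SVP, in electronic energy: the two values count as about the same. A second medium takes its turn: the barrier, counted from the reactant at its lowest located minimum, moves by 0.4 kcal/mol on the way from the gas phase into a conductor-like polarizable continuum model of toluene, at B3LYP-D3(BJ)/def2-SVP, in electronic energy: the two values count as about the same. Its other model closes the round: the barrier, counted from the reactant at its lowest located minimum, moves by 0.4 kcal/mol on the way from the gas phase into the SMD (solvation model based on density) continuum model of toluene, at B3LYP-D3(BJ)/def2-SVP, in electronic energy: the two values count as about the same.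

Where does the step lead? The ring closure has a reaction energy that comes to -45.0 kcal/mol in electronic energy between the minima at the two ends of the path at B3LYP-D3(BJ)/def2-SVP in the gas phase. It also shows a reaction energy that comes to -51.5 kcal/mol in electronic energy between the minima at the two ends of the path at ωB97M-V/def2-TZVP//B3LYP-D3(BJ)/def2-SVP in the gas phase.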